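On seeing `Cn1c(c(-c2csc(NC([C@H](NC[C@@:6](OCC(F)(F)F)([NH2+:4]CCC)[O-:9])N)=O)n2)cc1C)C.[nH:11]1cccc[c:7]1=[O:1]>>Cc1n(C)c(cc1-c1csc(n1)NC(=O)[C@@H](N)NC[C@@:6](OCC(F)(F)F)([NH:4]CCC)[OH:9])C.c1ccc[c:7]([OH:1])[n:11]1`, the forecaster thought of the pyridone as a shuttle working with two sites at once. What happens here is a proton relay by way of 2-pyridone which converts a zwitterionic tetrahedral adduct into the neutral form.

What can be read off the drawing before any figure enters? In the reactants O9 carries the negative charge and N4 the positive one, and both sit on C6, which also bears the trifluoroethoxy group. The pyridone carries H11 on N11, and O1 is doubly bonded to C7. O9-H11 and H4-O1 form; N4-H4 and N11-H11 break. In the products N4 and O9 are both uncharged, and O1 carries the former H4 on the ring.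

What, then, would somebody with only these drawings anticipate? The forecaster reasoned that the separated charges would be very unstable in the gas phase. It expected that neutralising both would release a great deal of energy. The forecaster assumed that the pyridone's change of tautomer would cost little by comparison. The forecaster argued that the trifluoroethoxy group would temper the alkoxide only somewhat. It judged O9 to be the strongest base present. The forecaster reasoned that O9 would pull H11 from N11 as the driving event. N11-H11 should therefore be clearly stretched at the saddle point. The forecaster reasoned that O1 would grow more basic as N11 lost its proton. O1 should then draw H4 from N4. That second transfer should stay behind the other, so H4-O1 should remain long at the saddle point. And the barrier? The forecaster concluded that it would mainly reflect the reorganisation of two strong contacts between the partners.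

Each of those claims needs a figure, and a sceptic asks what the figures rest on. The origin of both energies and geometries is the neural network potential OrbMol v2. Numbers mean gas-phase electronic energy, measured from the reactant-side minimum; in that minimum the molecules form one complex.

How much energy is at stake in the step? For the balance the computation gives a reaction energy of -7.1 kcal/mol from one end of the path to the other, the products lying together as one complex. How high is the climb to the saddle point? This step has a 5.4 kcal/mol barrier. The blind guess of 3.0 kcal/mol for the barrier lay 2.4 kcal/mol too low. Only one starting conformer and arrangement of the partners was followed.

Next come the bonds at the transition state, and a measure for them has to be fixed. GFN2-xTB gave the Wiberg bond orders. How far has H11 moved off the pyridone? The reactant has N11-H11 at 1.05 Å at the path's start, and the saddle point has N11-H11 measuring 1.35 Å at the saddle point. The guess of 1.25 Å for N11-H11 lay 0.10 Å too short. The same structure carries a bond order of 0.37 for N11-H11.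

What does H11 find on the other side? The saddle point has O9-H11 at 1.16 Å at the saddle point and a bond order of 0.50 for O9-H11, and the product has an O9-H11 separation of 0.99 Å at the path's end. The two carbon-oxygen bonds at the reacting sites need a figure as well: the saddle point has a bond order of 1.12 for C6-O9 at the transition state and a bond order of 1.35 for O1-C7.

That leaves the second proton, H4. How firmly does N4 hold it? The reactant has N4-H4 measuring 1.05 Å at the path's start, and the saddle point has N4-H4 measuring 1.13 Å in the transition state with a bond order of 0.64 for N4-H4. Set beside the bond at the pyridone's nitrogen, N4-H4 at the saddle point, 1.13 Å, is shorter than N11-H11, 1.35 Å.

The last question concerns O1, the atom that receives H4. The product has H4-O1 measuring 0.99 Å in the path's last minimum. At the saddle point the computation shows a bond order of 0.23 for H4-O1 at the saddle point and H4-O1 at 1.42 Å at the saddle. The guess of 1.45 Å for H4-O1 turned out 0.03 Å too long. The potential was built to copy ωB97M-V/def2-TZVPD. The energy of the saddle point was lowered by three tenths of a kcal/mol, a correction fitted to DFT on similar steps. Zero-point energy is missing from the electronic energies, while a hydrogen moves in this step.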